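`C[N+:3](=[CH2:8])[N-:5]C(=O)C(F)(F)F.COC(=O)[CH:1]=[CH2:2]>>COC(=O)[C@H:1]1[CH2:8][N:3](C)[N:5](C(=O)C(F)(F)F)[CH2:2]1`

`C[N+:3](=[CH2:8])[N-:5]C(=O)C(F)(F)F.CCC[CH:1]=[CH2:2]>>CCC[C@@H:1]1[CH2:8][N:3](C)[N:5](C(=O)C(F)(F)F)[CH2:2]1`

One class holds both reactions shown: taken from left to right as drawn, either one is a 1,3-dipolar cycloaddition of an azomethine imine to an alkene.

One group separates the two reactions: the methoxycarbonyl member has a methoxycarbonyl group where the propyl member has a propyl group. The left-hand side of each reaction holds two separate molecules. One is the azomethine imine, the same in both members, with a double bond between C8 and N3, a positive formal charge on N3 and a negative formal charge on N5. The other is an alkene with a double bond between C1 and C2, and it carries the changed group. The right-hand side of each reaction is a single molecule with a five-membered ring. Its ring atoms run C1, C8, N3, N5, C2 and back to C1. Two bonds form: C8-C1 and N5-C2. C8-N3 drops to a single bond, and C1-C2 drops to a single bond. The two formal charges are gone from the right-hand side. On the left-hand side the changed group stands on the alkene carbon C1, directly on an atom whose bonds change, and C2 is next to it. On the right-hand side the group stands on the same atom, now a ring carbon bonded to C8 and C2; N3 and N5 lie further off in the ring.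

The reaction energies compared are electronic ones, for the gas phase; at neither level is a structure relaxed again: reactants and products stand as optimised at B3LYP-D3(BJ)/def2-SVP; one definition serves both members: right-hand side less left-hand side, taken between the separate, relaxed molecules of the two sides; a difference of 1.0 kcal/mol or less is too close to call; above that, the lower reaction energy is the more negative or less positive one.

The methoxycarbonyl member has a reaction energy of -45.2 kcal/mol at B3LYP-D3(BJ)/def2-SVP, the propyl member one of -45.8 kcal/mol; with a difference of 0.6 kcal/mol no lower member is named.

The reaction energies at ωB97M-V/def2-TZVP are -45.9 kcal/mol (the methoxycarbonyl member) and -47.1 kcal/mol (the propyl member); the propyl member's reaction energy is the lower of the two, by 1.2 kcal/mol.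

Run the propyl member's reaction forwards and the methoxycarbonyl member's backwards, on paper: the energy of that exchange is the propyl member's reaction energy less the methoxycarbonyl member's.

The methoxycarbonyl member's reaction energy shifts by -0.7 kcal/mol between B3LYP-D3(BJ)/def2-SVP and ωB97M-V/def2-TZVP; the propyl member's shifts by -1.3 kcal/mol; the difference between the two changes by 0.6 kcal/mol, from -0.6 kcal/mol to -1.2 kcal/mol.

Within the class (288 counted pairs from 303 reactions), a pair's difference changes by a median of 0.5 kcal/mol, against 2.0 kcal/mol for a reaction energy alone, both as sizes; in eight pairs out of ten the change is 1.0 kcal/mol or less; ranking is possible at B3LYP-D3(BJ)/def2-SVP for 200 pairs: at ωB97M-V/def2-TZVP the ranking comes out the same in 180, opposite in none, too close to call in 20; this pair was itself counted for the class.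

On a further pair from this class, take the difference as it stands at B3LYP-D3(BJ)/def2-SVP and use that value at ωB97M-V/def2-TZVP: eight pairs out of ten stay within 1.0 kcal/mol; the lower member stays the lower in 180 of 200 pairs that can be ranked; single reaction energies are shifted at least twice as much, 2.0 kcal/mol against 0.5 kcal/mol in the median; whether either level is right in itself, these counts do not say.

For this pair the rule is off by 0.6 kcal/mol, a miss within the 1.0 kcal/mol that covers eight pairs in ten; no ranking can be given at B3LYP-D3(BJ)/def2-SVP; at ωB97M-V/def2-TZVP the propyl member is the lower.

How often such an estimate holds was counted on some computed cases of the class; for further cases it may hold less often.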